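`C[O:7][C@H:6](C)[C:2](C)(O)[OH:5]`

Four bonds are at stake in this step. C2-O7 forms and C6-O5 forms; C2-O5 breaks and C6-O7 breaks. The methoxy oxygen O7 and the hydroxyl oxygen O5 swap places between the two neighbouring carbons C2 and C6, and the four atoms make a four-membered ring at the saddle point. For the methyl member the whole change is `C[O:7][C@H:6](C)[C:2](C)(O)[OH:5]>>C[O:7][C@:2](C)(O)[C@H:6](C)[OH:5]`.

The pair differs in one group. In `C[O:7][C@H:6](C)[C:2](C)(O)[OH:5]` a methyl group sits on C2; in `C[O:7][C@H:6](C)[C:2](N)(O)[OH:5]` an amino group takes that position. C2 is itself a reacting atom: it gives up one oxygen and takes on the other. What does the swap of groups do to the barrier? Which of the four bonds feel it at the saddle point, and what happens to the charge on C2?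

A word on the numbers comes before any energy: barriers are counted from the reactant as the data set optimised it on its own; unless something else is named they are given in electronic energy, in the gas phase, at B3LYP-D3/TZVP. The energies are the RGD1 data set's own, at B3LYP-D3/TZVP; the set assigned each saddle point to its reaction with a trained classifier and reports no path followed from any of them at a DFT level; bond orders and charges are ours, at B3LYP-D3(BJ)/def2-SVP on the data set's geometries. For the pair, the calculation gives a clear answer: going from the methyl member to the amino member lowers the barrier in electronic energy at B3LYP-D3/TZVP in the gas phase (above the reactant as the data set optimised it on its own) by 4.3 kcal/mol, from 77.7 kcal/mol to 73.4 kcal/mol.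

Now the two saddle points, side by side. On the terms used: by bond order is meant the Wiberg bond order in the IAO basis, by charge the IAO charge, at B3LYP-D3(BJ)/def2-SVP on the data set's geometries. The group stands on C2. The bond to ask about next is the breaking one at that carbon, and the calculation gives this: C2-O5 at the transition state of the methyl member, 2.08 Å, is shorter than that bond at the transition state of the amino member, 2.15 Å. Then the forming bond at the same carbon: C2-O7 at the transition state of the amino member, 2.18 Å, is longer than that bond at the transition state of the methyl member, 2.09 Å. What about the other carbon, C6, which keeps the same groups in both reactants? There the calculation finds that the two members are about the same in the C6-O5 distance, the C6-O7 distance, the charge on O5 and the charge on C6, all at the transition state.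

Within each member, how do the four bonds stand against one another? For the methyl member, C2-O5 is further along than C2-O7 at the transition state of the methyl member, and at the transition state of the methyl member, C6-O7 is further along than C6-O5. For the amino member, at the transition state of the amino member, C2-O7 is less advanced than C2-O5, and at the transition state of the amino member, C2-O5 is further along than C6-O7. On the overall position, the transition state is central in both members.

The charges on the reacting atoms come next. At the carbon that carries the varied group, the charge on C2 at the transition state of the methyl member, 0.43 e, is more negative than that at the transition state of the amino member, 0.50 e. At the methoxy oxygen, the charge on O7 at the transition state of the methyl member, -0.57 e, is more positive than that at the transition state of the amino member, -0.60 e.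

The products differ in the same one group, and the calculation finds that the reaction energy in electronic energy at B3LYP-D3/TZVP in the gas phase (between the molecules of the two sides, each as the data set optimised it on its own) for the methyl member, 3.5 kcal/mol, is higher than that for the amino member, -0.2 kcal/mol.

Does the C2-O5 distance at the transition state go along with the barrier here? In this pair the lower barrier in electronic energy at B3LYP-D3/TZVP in the gas phase goes with the longer C2-O5 distance at the transition state.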